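`C/[CH:9]=[C:2](\C)[C:8](N)=[CH2:4]`

Which bonds between C9, C4, C8 and C2 have to be made and broken in `C/[CH:9]=[C:2](\C)[C:8](N)=[CH2:4]>>C[CH:9]1[CH2:4][C:8](N)=[C:2]1C`? The steps of one class all share one pattern of changing bonds between the same elements; in this step a carbon-carbon bond forms, a carbon-carbon single bond becomes a double bond and two carbon-carbon double bonds become single bonds; the members are steps that start from one molecule, taken from a public data set and computed anew. The class takes in which changing bonds share an atom and leaves out all else in a structure; in size the members go up to 10 non-hydrogen atoms. Start with what you have on the left. The reactant is an open-chain conjugated diene, and you can trace its backbone of four carbons from the terminal methylene C4 through C8 and C2 to C9. Where are the double bonds? They are C8-C4 and C2-C9, with the single bond C8-C2 between them. And what sits on those four carbons? C4 carries two hydrogens, C8 bears an amino group, C2 a methyl group, and C9 a methyl group and one hydrogen. What has to happen? C4 and C9 are the two ends of the chain, and C9-C4 forms between them. C8-C4 drops to a single bond, C2-C9 drops to a single bond, and C8-C2 rises to a double bond. At the saddle point the reacting atoms form a ring of four atoms. And what do you get on the right? You get a cyclobutene: its ring double bond joins C8, with the amino group, to C2, with its methyl group, while C9 is now a ring carbon bearing a methyl group and one hydrogen, and C4 is a ring methylene. Electronic energies in the gas phase, barriers from the minimum at the reactant end of the path; both levels on geometries from B3LYP-D3(BJ)/def2-SVP. This step's barrier is 37.4 kcal/mol at B3LYP-D3(BJ)/def2-SVP and 38.9 kcal/mol at ωB97M-V/def2-TZVP: it moves by +1.5 kcal/mol. The class's own record, 388 steps computed alike: a median move of +1.2 kcal/mol, eight of ten from -0.1 kcal/mol to +2.5 kcal/mol: this step lies inside that span. A median move of +1.2 kcal/mol is less than the scatter around it: the allowance counts for more than the median; for a next step computed alike expect the barrier at ωB97M-V/def2-TZVP within 1.3 kcal/mol of its barrier at B3LYP-D3(BJ)/def2-SVP plus the class's median: the sum lay that near in eight of ten or more of the steps counted. With nothing added this step's barriers at B3LYP-D3(BJ)/def2-SVP and at ωB97M-V/def2-TZVP lie 1.5 kcal/mol apart; adding the median gives 38.6 kcal/mol and leaves 0.3 kcal/mol: within the allowance. This step belongs to the 388 steps counted.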